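Bonds to make and break in `c1c(c(N(C[CH:2]=[CH2:3])C(=O)[C@H](CCc2ccccc2)N)[c:6]c(c1)C(OC)=O)N>>Nc1c2N(C[CH:2][CH2:3][c:6]2c(cc1)C(OC)=O)C([C@H](CCc1ccccc1)N)=O`: C3-C6 forms, no bond breaks, and C3-C2 becomes single.

The drawing shows a six-membered ring closure by an aryl radical on an allyl group.

Neighbours, read off the drawing. C6 is the ring carbon with the open valence, and it lies between the carbon bearing the methyl ester group and the carbon bearing the amide nitrogen. An amino group stands on the ring carbon on the other side of that nitrogen's carbon. C3 is the terminal methylene of the allyl group, C2 is its inner alkene carbon, and a methylene links C2 to the amide nitrogen. The other substituent on that nitrogen is an acyl group whose stereocentre bears an amino group and a phenylethyl chain. In the product C2 carries the unpaired electron, and C3 is a methylene between C2 and C6.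

Open questions: how close are C3 and C6 at the saddle, and how does C3-C2 there compare with the same bond in the reactant? The reactant has C3-C2 of length 1.32 Å at the start of the path. The transition state shows a C3-C6 length of 2.34 Å at the saddle and C3-C2 at 1.34 Å at the transition state. The optimised product carries C3-C6 measuring 1.52 Å at the end of the path and C3-C2 at 1.49 Å at the end of the path.

What is the barrier, and where does the step finish? Convention for these notes: gas-phase free energy (298 K, 1 atm, low modes after Grimme) is meant, counted from the reactant-side minimum. OrbMol v2 (a neural network potential) provided coordinates and energies. This step has a barrier that comes to 4.2 kcal/mol. Its balance is a -33.7 kcal/mol reaction energy between the minima at either end. The path started from a single starting conformer. The potential was built to copy ωB97M-V/def2-TZVPD.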